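In `COC(=O)[N-:8][N+:5](C)=[CH2:7].CO[CH:9]=[CH2:3]>>COC(=O)[N:8]1[N:5](C)[CH2:7][C@H:9](OC)[CH2:3]1`, the groups on the reacting atoms can be picked out straight away: N8 carries a methoxycarbonyl group, N5 a methyl group and C9 a methoxy group, while C7 and C3 are unsubstituted methylene ends. The step drawn here, read from left to right, is a 1,3-dipolar cycloaddition of an azomethine imine to an alkene.

The azomethine imine is `[CH2:7]=[N+:5](C)[N-:8]C(=O)OC`, neutral overall, with a formal minus charge on N8 and a formal plus charge on N5. Its three-atom chain runs N8, N5, C7, with a single bond between the two nitrogens and a double bond from N5 to C7. The alkene is `[CH2:3]=[CH:9]OC`, and its double bond joins C9 to C3. C9 holds one hydrogen and the oxygen of the methoxy group; C3 holds two hydrogens.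

A synthetic chemist wants to know which end goes where, and the drawing settles that. C7-C9 forms, joining the methylene end of the azomethine imine to the alkene carbon with the methoxy group. N8-C3 forms, joining the nitrogen with the methoxycarbonyl group to the unsubstituted end of the alkene. In the same step, C7-N5 drops to a single bond, and C9-C3 drops to a single bond. The bond between the two nitrogens stays in place.

The product, `COC(=O)[N:8]1[CH2:3][C@@H:9](OC)[CH2:7][N:5]1C`, has a new five-membered ring made of N8, N5, C7, C9 and C3, and both formal charges are gone. C9 is now a stereocentre bearing the methoxy group, drawn as a single configuration.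

Counted from the separated molecules: electronic energies, gas phase, geometries from B3LYP-D3(BJ)/def2-SVP throughout. At B3LYP/def2-SVP this step's barrier is 14.8 kcal/mol, at B3LYP-D3(BJ)/def2-SVP 7.0 kcal/mol: a move by -7.8 kcal/mol. The class's own record, 95 steps computed alike: a median move of -9.6 kcal/mol, eight of ten from -10.3 kcal/mol to -8.2 kcal/mol: this step lies over the upper end of that span. In eight of ten or more of these steps the class's median, added to the barrier at B3LYP/def2-SVP, gave the barrier at B3LYP-D3(BJ)/def2-SVP to within 1.4 kcal/mol: on a next step of the class computed alike allow for that much. Tried on this step: 5.2 kcal/mol expected, 7.0 kcal/mol found at B3LYP-D3(BJ)/def2-SVP: off by 1.8 kcal/mol, outside the allowance.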